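A: Look at the left side of `C[C@@:3]1(CC#N)[CH2:2][O:7][C:4]1=O>>C[C:3](CC#N)=[CH2:2].O=[C:4]=[O:7]`: C3 carries a methyl group and a cyanomethyl group, C4 beside it is the carbonyl carbon, C2 is a ring methylene, and O7 links C2 to C4.

B: What ring does that make?

A: A four-membered lactone ring, running C3, C2, O7, C4 and back to C3.

B: And what is on C3 besides the ring?

A: It has no hydrogen. Its four bonds go to the methyl carbon, the cyanomethyl carbon, C2 and C4, and it is a stereocentre as drawn.

B: What has to change to reach the right side?

A: Two ring bonds break, C3-C4 and C2-O7. C3-C2 rises to a double bond, and O7-C4 rises to a double bond.

B: Which fragments leave each other?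

A: C4 leaves with O7 and the carbonyl oxygen as carbon dioxide, `O=C=O`. C2 and C3 stay with the methyl and cyanomethyl groups as the alkene `C=C(C)CC#N`.

B: Where does O7 end up?

A: O7 starts on both C2 and C4 and ends on C4 alone. C2 ends as a methylene end with no oxygen on it.

B: Does any hydrogen move?

A: None does as drawn. C2 keeps its two hydrogens and the methyl group keeps its three.

B: And the cyano group?

A: No bond in it changes as drawn, and one methylene separates it from C3.

B: What becomes of the stereocentre?

A: It is gone on the right side, where C3 is an alkene carbon. Both products are open-chain, so nothing of the ring remains.

B: How high is the pass for this ring to come apart?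

A: No structure was relaxed in a solvent: each number there rests on single points at the gas-phase geometries and is set against the gas phase; energies are electronic, at B3LYP-D3(BJ)/def2-SVP, the barrier counted from the minimum at the reactant end of the path; 0.5 kcal/mol or less counts as about the same.

A: The calculation gives this loss of carbon dioxide a barrier of 40.3 kcal/mol in the gas phase.

B: The conductor-like model lowers the barrier by 1.4 kcal/mol in acetonitrile and lowers it by 0.7 kcal/mol in toluene.

A: SMD lowers the barrier by 1.2 kcal/mol in acetonitrile and lowers it by 0.4 kcal/mol in toluene: the second counts as about the same as in the gas phase.

B: The conductor-like model and SMD lie within 0.5 kcal/mol of each other in the barrier, for each solvent.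

A: Charges are IAO charges.

B: The labelled atoms are the ring methylene carbon C2, the ring carbon C3 with the methyl and cyanomethyl groups, the carbonyl carbon C4 and the ring oxygen O7; at them C3-C4 and C2-O7 break, C3-C2 rises to a double bond and O7-C4 rises to a double bond.

A: At the transition state the labelled atoms bear 0.25 e more charge, signs aside, than at the reactant end of the path.

B: Take the 2,962 steps computed alike whose labelled atoms bear over 0.10 e more charge, signs aside, at the transition state: in every 100 of them acetonitrile in the conductor-like model lowers the barrier in 71, leaves it about the same in 20 and raises it in 9; this step is among the 71 with the lower barrier; in SMD acetonitrile lowers this step's barrier.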